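Question: which bonds have to be made and broken in `O=c1o[cH:4][cH:6][cH:9][cH:3]1.CC(C)[C:2](C)=[CH2:7]>>CC(C)[C@:2]1(C)[C@H:3]2C(=O)O[C@H:4]([CH:6]=[CH:9]2)[CH2:7]1`, and what does the calculation say of its two sides?

As drawn, from left to right, this step is a Diels-Alder reaction of a 2-pyrone with an alkene.

The bonds to be made are C3-C2 and C4-C7, both new on the product side. Of the drawn bonds, none is gone from the product side. C2-C7 drops to a single bond, C3-C9 drops to a single bond, C6-C4 drops to a single bond, and C9-C6 rises to a double bond.

The left side holds two molecules. The pyrone `O=c1[cH:3][cH:9][cH:6][cH:4]o1` is a six-membered ring of five carbons and one oxygen, and one ring carbon carries a carbonyl oxygen. C3 stands next to that carbonyl carbon and C4 next to the ring oxygen; each carries one hydrogen. The alkene `[CH2:7]=[C:2](C)C(C)C` has its double bond between C2, which bears a methyl group and an isopropyl group, and C7, a methylene end.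

The right side holds one molecule, `CC(C)[C@@:2]1(C)[CH2:7][C@H:4]2[CH:6]=[CH:9][C@@H:3]1C(=O)O2`, a bicycle with C3 and C4 as its bridgeheads. Three bridges of two atoms each join them: C2 and C7, C9 and C6, and the lactone unit of carbonyl carbon and ring oxygen. C2 is a quaternary carbon in the product, and C2, C3 and C4 are drawn as stereocentres.

A reaction energy here is the product side's energy less the reactant side's, taken between the separate, relaxed molecules of the two sides; throughout this class two molecules become one; energies, geometries and harmonic frequencies alike come from B3LYP-D3(BJ)/def2-SVP, gas phase. In electronic energy the reaction energy is -23.4 kcal/mol, with zero-point energy -18.6 kcal/mol: this step's correction comes to +4.8 kcal/mol. The correction is a change in zero-point energy, the energy that every vibration keeps even at absolute zero: two molecules end as one, so free motion has turned into further vibrations, and the product side holds more zero-point energy. Taking every class together, over 22,029 computed steps in which two molecules become one, none larger than 28 non-hydrogen atoms, the median of the corrections is +4.5 kcal/mol and four in five fall between +3.4 kcal/mol and +5.6 kcal/mol; for a step whose class is not counted, that gives: electronic reaction energy plus 4.5 kcal/mol, margin 1.1 kcal/mol. That count is mostly of cycloadditions, though, and a whole class of any kind can lie outside its margin. Within the class, over 317 counted steps, the correction has its median at +4.5 kcal/mol; +4.1 kcal/mol to +4.9 kcal/mol holds four of five; this step's own correction lies inside that range. The class's rule gives a further step's reaction energy with zero-point energy as its electronic reaction energy plus 4.5 kcal/mol, give or take 0.4 kcal/mol, that range's farthest reach from its median; the two margins come from how far the corrections scatter; the error of the level itself is in neither. On this step the coarser rule gives -18.9 kcal/mol against -18.6 kcal/mol computed: 0.3 kcal/mol apart, inside the coarser rule's margin of 1.1 kcal/mol. The class's rule on this step: -23.4 kcal/mol plus 4.5 kcal/mol gives -18.9 kcal/mol, 0.3 kcal/mol from the computed -18.6 kcal/mol, inside the class's margin of 0.4 kcal/mol; on this step neither rule is the closer.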